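`O(c1ncn[c:2]([cH:5]1)[N:6]1[CH2:1][CH2:4][CH2:7][C@:9]([CH2:8]1)([CH2:3]c1cccc(Cl)c1)[CH2:10]O)C`

Beside the moving ring stand a methoxy-bearing pyrimidine, joined through its C2 to N6, and the quaternary carbon C9, which carries a hydroxymethyl arm through C10 and a chlorobenzyl arm through C3, with the chlorine at a meta position: `O(c1ncn[c:2]([cH:5]1)[N:6]1[CH2:1][CH2:4][CH2:7][C@:9]([CH2:8]1)([CH2:3]c1cccc(Cl)c1)[CH2:10]O)C`.

No bond forms or breaks: this is a piperidine ring passing out of its chair. The atoms that fold are C1, C4, C7, C9, C8 and N6. C1 and C8 flank N6, C7 and C8 flank C9, and the pyrimidine and both arms ride on the folding ring without being part of it. The energies and structures come from the neural network potential OrbMol v2.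

The drawing leaves several matters open. Which arm on C9 points away from the ring, and which lies out along its rim? Is this chair the lower of the pair? What form does the ring reach when it leaves the chair? Does N6 stay pyramidal or go flat along the way, and how far does the pyrimidine turn about C2-N6? How high is the climb, and how far above the start does the step end?

The walk begins at C9. In the chair, C10 on C9 is axial and C3 on C9 is equatorial. Whether this chair is the lower of the two was not computed. The whole ring comes next. The ring starts as a chair and ends as a boat-like form. Attention then turns to N6, the ring atom that carries the pyrimidine. The angle sum at N6 is about 355° in the chair, 360° at the top of the barrier and about 360° in the boat-like form. At the top of the barrier the tilt about C2-N6, counted from flat, comes to about 20°.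

The potential was built to copy ωB97M-V/def2-TZVPD. The energies follow for this same path of the ring. Barriers start from the starting minimum, as gas-phase electronic energy. The ring makes a climb of 9.1 kcal/mol to the saddle point on its way out of the chair. A single starting conformer underlies the barrier. The profile also holds a return barrier of 6.5 kcal/mol. The step ends 2.6 kcal/mol above its start. The step stops before the opposite chair, which was left out.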